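`FC[C:5]#[CH:6].Cl[B:1](Cl)[Cl:4]`

As drawn, a fluoromethyl group sits on C5 of the alkyne and a hydrogen on its terminal carbon C6, while B1 carries three chlorines, Cl4 among them: `FC[C:5]#[CH:6].Cl[B:1](Cl)[Cl:4]>>FC/[C:5](=[CH:6]/[B:1](Cl)Cl)[Cl:4]`. As drawn, from left to right, this step is a haloboration of an alkyne, boron and the halogen adding to one side over four centres. The molecules on the left are the terminal alkyne `[CH:6]#[C:5]CF`, a three-carbon chain with fluorine on the carbon beyond C5, and boron trichloride, `Cl[B:1](Cl)[Cl:4]`. The one molecule on the right is the alkenyl dichloroborane `FC/[C:5]([Cl:4])=[CH:6]/[B:1](Cl)Cl`. Its new bonds are C6-B1, which joins the terminal carbon to boron, and C5-Cl4, which places chlorine on the internal carbon. Gone is B1-Cl4: Cl4 passes from boron to C5. C6-C5, drawn triple on the left, is drawn double on the right. At that double bond, C5 bears Cl4 and the fluoromethyl group, and C6 bears hydrogen and the dichloroboryl group. The energies are electronic, in the gas phase; by reaction energy is meant the difference between the separate, relaxed molecules of the two sides; one set of geometries, optimised at B3LYP-D3(BJ)/def2-SVP, serves both levels. At B3LYP-D3(BJ)/def2-SVP this step's reaction energy is -26.2 kcal/mol; at ωB97M-V/def2-TZVP it is -21.9 kcal/mol: the reaction energy shifts by +4.3 kcal/mol. Among the 62 steps counted for this class, the shift has a median of +3.8 kcal/mol, eight of ten from +2.6 kcal/mol to +4.3 kcal/mol; this step is among those counted and lies at the upper end of that span. On a further step of the class, add 3.8 kcal/mol to the value at B3LYP-D3(BJ)/def2-SVP, and the result estimates that step's reaction energy at ωB97M-V/def2-TZVP, give or take 1.2 kcal/mol, as far as that span reaches from the median; it is the shift's spread that the margin measures: how near either level comes to the true value is another matter. For this step the rule yields -26.2 kcal/mol plus 3.8 kcal/mol, that is -22.4 kcal/mol, against -21.9 kcal/mol at ωB97M-V/def2-TZVP; the two values lie 0.5 kcal/mol apart, inside the margin.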